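`C[C:5]([CH3:6])=[CH:8][N-:10][N+:7]#[C:3]C(F)F`

C3, the nitrile carbon of the reactant, carries a difluoromethyl group and is joined by a triple bond to N7, which bears the positive formal charge. Next to N7 stands N10 with the negative formal charge, and N10 is bonded to C8, the near carbon of a vinyl group. The far carbon of that vinyl group is C5, which carries two methyl groups; one of them is C6, and H6 is one of its three hydrogens. The chain from C3 to C6 runs over N7, N10, C8 and C5. The reaction as drawn is `C[C:5]([CH3:6])=[CH:8][N-:10][N+:7]#[C:3]C(F)F>>C[C:5](=[CH2:6])/[CH:8]=[N:10]\[N:7]=[CH:3]\C(F)F`. The step drawn here, read from left to right, is a [1,6] shift of hydrogen from a methyl group, cis to the dipole on the far carbon of the vinyl group, to the nitrile carbon of an N-vinyl nitrile imine, giving an azine. This shift is one of two rival steps of this nitrile imine, and this calculation does not show it to beat the other, ring closure to a 4H-pyrazole.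

The labels show what has to change. H6-C6 breaks and H6-C3 forms in the same step. In the drawing, C6-C5 rises to a double bond, C5-C8 drops to a single bond, C8-N10 rises to a double bond and C3-N7 drops from a triple to a double bond. In the product, C3 carries the former H6 and the difluoromethyl group, C6 is a methylene end on C5, and neither nitrogen bears a formal charge. What the structures leave open is how high the path climbs and where on it the transition state stands.

Unless something else is named, an energy here is an electronic energy at B3LYP-D3(BJ)/def2-SVP in the gas phase and a barrier is counted from the minimum at the reactant end of the path. Likewise, by bond order is meant the Wiberg bond order in the IAO basis. The atom to watch along the path is H6, with its distances to C3 and C6: once 6% of the stretch of the path in which the bonds change lies behind, the electronic energy at B3LYP-D3(BJ)/def2-SVP in the gas phase has come to 11.4 kcal/mol above the minimum at the reactant end of the path; H6-C3 measures 1.98 Å (bond order 0.05), H6-C6 measures 1.11 Å (0.89).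

Where does the transition state lie? The transition state lies at 53% of the stretch of the path in which the bonds change. What lengths and bond orders do H6-C3 and H6-C6 have at that saddle point? Once 53% of the stretch of the path in which the bonds change lies behind, the electronic energy at B3LYP-D3(BJ)/def2-SVP in the gas phase has come to 22.0 kcal/mol above the minimum at the reactant end of the path; H6-C3 measures 1.38 Å (bond order 0.42), H6-C6 measures 1.33 Å (0.50). How high is the climb to it? The climb comes out as a barrier of 22.0 kcal/mol in electronic energy above the minimum at the reactant end of the path at B3LYP-D3(BJ)/def2-SVP in the gas phase, and as a barrier of 23.0 kcal/mol in electronic energy above the minimum at the reactant end of the path at ωB97M-V/def2-TZVP//B3LYP-D3(BJ)/def2-SVP in the gas phase. How far have the bond changes come at the saddle point? Judged by how far the bond changes have come at the transition state, 46% on average (under 40% early, over 60% late), the transition state is central; the per cent of the stretch says where it lies on the way, which is another measure. Along the path the bonds change in one stage.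

The path goes on beyond the point at 53% of the stretch of the path in which the bonds change: the energy there is still 45.3 kcal/mol above the minimum at the product end of the path. The calculation gives a reaction energy that comes to -23.3 kcal/mol in electronic energy between the minima at the two ends of the path at B3LYP-D3(BJ)/def2-SVP in the gas phase.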